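`[CH2:6]=[S+:7][O-:4].C/[CH:1]=[CH:5]\C(F)(F)F`

Look at the two alkenes as drawn. Each has a methyl group on C1, and the only difference stands on C5: a trifluoromethyl group in one member, a 3-cyanophenyl group in the other. Both alkenes meet the same molecule, `[CH2:6]=[S+:7][O-:4]`, with C6 at one end, S7 in the middle and O4 at the other end. Which bonds must form? C6-C1 and O4-C5 form, and C1-C5 and C6-S7 each drop to a single bond. The product ring has five atoms. Where does the change sit, then? Directly on C5, an atom that takes on a new bond.

What might you expect from the structures alone? The forecaster reasoned that an aryl ring on C5 would delocalise any partial charge or radical character developing there. It reasoned that the cyano group would sharpen the polarisation of the alkene. The forecaster judged the trifluoromethyl group able to help by induction alone. It argued that the fluorine lone pairs would repel the approaching oxygen. The forecaster expected the 3-cyanophenyl member to have the lower barrier, and it guessed a size for the gap.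

Barriers are counted from the separated molecules; unless something else is named they are given in electronic energy, in the gas phase, at ωB97M-V/def2-TZVP//B3LYP-D3(BJ)/def2-SVP. On the direction, the blind forecast that the 3-cyanophenyl member would have the lower barrier holds: the barrier in electronic energy above the separated molecules at ωB97M-V/def2-TZVP//B3LYP-D3(BJ)/def2-SVP in the gas phase for the 3-cyanophenyl member, 19.7 kcal/mol, is lower than that for the trifluoromethyl member, 21.5 kcal/mol. The blind forecast of 3.0 kcal/mol for the gap by which the 3-cyanophenyl member would lie below the other, both barriers taken in electronic energy above the separated molecules at ωB97M-V/def2-TZVP//B3LYP-D3(BJ)/def2-SVP in the gas phase, came out 1.2 kcal/mol too large, which counts as a hit. Put the two members next to each other: the barrier in electronic energy above the separated molecules at ωB97M-V/def2-TZVP//B3LYP-D3(BJ)/def2-SVP in the gas phase of the 3-cyanophenyl member lies 1.8 kcal/mol below that of the trifluoromethyl member. The barrier in electronic energy above the separated molecules at B3LYP-D3(BJ)/def2-SVP in the gas phase for the 3-cyanophenyl member, 7.9 kcal/mol, is lower than that for the trifluoromethyl member, 9.7 kcal/mol.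

Now you look inside each transition state. By bond order is meant the Wiberg bond order in the IAO basis, by charge the IAO charge, at B3LYP-D3(BJ)/def2-SVP. Which bond do you ask about next? Take O4-C5, the new bond at the carbon that carries the varied group. O4-C5 at the transition state of the 3-cyanophenyl member, 2.44 Å, is longer than that bond at the transition state of the trifluoromethyl member, 2.21 Å. What about the other new bond, at the carbon bearing the methyl group? C6-C1 at the transition state of the trifluoromethyl member, 2.19 Å, is longer than that bond at the transition state of the 3-cyanophenyl member, 2.12 Å. Within the 3-cyanophenyl structure, at the transition state of the 3-cyanophenyl member, C6-C1 is further along than O4-C5. Along the whole path, the transition state is early in both members.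

What sits on the two ends of the new carbon-oxygen bond? On the oxygen, the charge on O4 at the transition state of the 3-cyanophenyl member, -0.73 e, is more negative than that at the transition state of the trifluoromethyl member, -0.69 e. On the carbon, the charge on C5 at the transition state of the trifluoromethyl member, -0.13 e, is more negative than that at the transition state of the 3-cyanophenyl member, -0.09 e. At the other new bond, the two members are about the same in the charge on C6 and the charge on C1, all at the transition state.

Where does the step end? At the closed ring, and the reaction energy in electronic energy between the separate, relaxed molecules of the two sides at ωB97M-V/def2-TZVP//B3LYP-D3(BJ)/def2-SVP in the gas phase for the 3-cyanophenyl member, -36.4 kcal/mol, is lower than that for the trifluoromethyl member, -35.3 kcal/mol.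

And the O4-C5 distance at the transition state, does it go along with the barrier here?

In this pair the lower barrier in electronic energy above the separated molecules at ωB97M-V/def2-TZVP//B3LYP-D3(BJ)/def2-SVP in the gas phase goes with the longer O4-C5 distance at the transition state.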